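Question: for the step `[H]/N=[C:3]([C:9](C)=O)/[CH:2]=[CH:6]/O>>C[C:9](=O)[CH:6](O)[CH:2]=[C:3]=N`, which bonds change, how does the saddle point look, and how high is the barrier?

Read the reactant `[H]/N=[C:3]([C:9](C)=O)/[CH:2]=[CH:6]/O` as drawn. C3 is the imine carbon: it is double-bonded to a nitrogen that carries a hydrogen, and it holds two carbon neighbours, the acetyl carbon C9 and the vinylic carbon C2. C9 carries a methyl group and a carbonyl oxygen. C2 is double-bonded to C6, and C6 bears a hydroxyl group. In the product `C[C:9](=O)[CH:6](O)[CH:2]=[C:3]=N` the acetyl group stands on C6, which now has four single bonds, to C9, C2, the hydroxyl oxygen and a hydrogen. C3 is drawn with two double bonds, one to nitrogen and one to C2.

Four bonds change between the two drawings. C9-C6 forms. C9-C3 breaks. C3-C2 rises to a double bond. C6-C2 drops to a single bond. The reacting atoms C9, C3, C2 and C6 form a ring of four atoms at the transition state.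

What would one expect from the structures alone? The forecaster pictured the acetyl carbon bridging the two outer carbons of the chain. It reasoned that an acyl group should migrate with some ease, since its trigonal carbon could take up electron density through the carbonyl group. The forecaster argued that the chain would nonetheless have to distort and give up its conjugation, so the barrier should exceed usual pericyclic values. For the geometry it expected both changing bonds to be long, with the forming one expected to be the longer. The forecaster reasoned that a stretched bond should give up bond order faster than a distant contact acquires it. It thought that the hydroxyl-bearing carbon would be reluctant to rehybridise, so the breaking bond should be further along than the forming bond.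

Now the geometry of the saddle point. The calculation gives this ordering of the two distances: C9-C6 at the transition state, 1.88 Å, is longer than C9-C3, 1.84 Å. On the forming bond: the blind forecast of 2.25 Å for C9-C6 at the transition state is 0.37 Å longer than the calculated value. On the breaking bond: the forecast of 2.15 Å for C9-C3 is 0.31 Å longer than the calculated value.

How far has each bond come? A word on definitions is needed here: by bond order is meant the Wiberg bond order in the IAO basis, by charge the IAO charge, at B3LYP-D3(BJ)/def2-SVP on the data set's geometries. The calculation gives C9-C6 with a bond order of 0.47 at the transition state and C9-C3 with a bond order of 0.48. As shares of the whole change, C9-C6 has made 50% of its change in bond order, and C9-C3 has made 48% of its change in bond order. On the two changing bonds: the blind forecast that C9-C3 would be further along than C9-C6 at the transition state does not hold: C9-C6 and C9-C3 are about equally far along at the transition state. The chain itself shows C3-C2 with a bond order of 1.20 at the transition state and C6-C2 with a bond order of 1.18. The calculation also gives a synchronicity of 0.98 at the transition state, and the transition state is central.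

How high is the barrier? The convention comes ahead of the energies: unless something else is named, an energy here is an electronic energy at B3LYP-D3/TZVP in the gas phase, and a barrier is counted from the reactant as the data set optimised it on its own. The saddle point and the energies, at B3LYP-D3/TZVP, come from the RGD1 data set, which assigned the saddle point to this reaction with a trained classifier and reports no path followed from it at a DFT level; ours, on the data set's geometries, are the bond orders and charges, at B3LYP-D3(BJ)/def2-SVP. The calculation gives a 74.3 kcal/mol barrier in electronic energy at B3LYP-D3/TZVP in the gas phase (above the reactant as the data set optimised it on its own). On the barrier: the blind forecast of 42.0 kcal/mol for the barrier in electronic energy at B3LYP-D3/TZVP in the gas phase (above the reactant as the data set optimised it on its own) lies 32.3 kcal/mol under the calculated value. For the two sides the calculation gives a reaction energy in electronic energy at B3LYP-D3/TZVP in the gas phase (between the molecules of the two sides, each as the data set optimised it on its own) that comes to 10.7 kcal/mol. For the way back it gives a 63.6 kcal/mol reverse barrier in electronic energy at B3LYP-D3/TZVP in the gas phase (above the product as the data set optimised it on its own).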